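`CO[C@@H:2]([CH2:6][CH:4]=[CH2:1])[CH:9]=[CH2:7]>>CO/[CH:2]=[CH:9]\[CH2:7][CH2:1][CH:4]=[CH2:6]`

`FC(F)(F)[C@H:2]([CH2:6][CH:4]=[CH2:1])[CH:9]=[CH2:7]>>FC(F)(F)/[CH:2]=[CH:9]\[CH2:7][CH2:1][CH:4]=[CH2:6]`

The two reactions drawn here belong to one class: read from left to right, each is a Cope rearrangement.

The one change in constitution between the two structures is the group on C2: a methoxy group in the methoxy member, a trifluoromethyl group in the trifluoromethyl member. The rest of the drawing is the same, except that the two starting materials are drawn with opposite configurations at C2, which does not affect the barriers. Each starting material is an open chain of six carbons, running C1, C4, C6, C2, C9, C7, with a double bond at each end: C1-C4 at one end and C9-C7 at the other. In the middle of the chain stand C6, a methylene carbon, and C2, a stereocentre carrying one hydrogen and the varied group. In both reactions one new bond forms, C1-C7, between the two ends of the chain, and one bond breaks, C6-C2. C4-C6 rises to a double bond, and so does C2-C9. C1-C4 and C9-C7 each drop to a single bond. The varied group sits directly on C2, an atom that loses a bond. Each product is again an open-chain diene, with C1 and C7 as the two methylene carbons in its middle. C4-C6 is the double bond at one end. C2-C9 is the double bond at the other, and it carries the varied group on C2, drawn cis to C7.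

The zero of both barriers is the reactant at its lowest located minimum; a gap is called only where it is larger than 1.0 kcal/mol; electronic energy and the level B3LYP-D3(BJ)/def2-SVP apply to every barrier here; the geometries come from the gas phase for both media.

For the methoxy member the barrier in the gas phase is 31.7 kcal/mol, for the trifluoromethyl member it is 32.4 kcal/mol; at 0.7 kcal/mol apart the two are too close to call.

The methoxy member's barrier stands at 31.1 kcal/mol and the trifluoromethyl member's at 32.5 kcal/mol in a conductor-like polarizable continuum model of acetonitrile; between the two lies a gap of 1.4 kcal/mol, the methoxy member being the lower.

The methoxy member's barrier moves by -0.6 kcal/mol from the gas phase to the conductor-like model of acetonitrile, the trifluoromethyl member's by +0.1 kcal/mol: the gap (the trifluoromethyl member's barrier less the methoxy member's) goes from +0.7 kcal/mol to +1.4 kcal/mol and so moves by 0.7 kcal/mol.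

Taking the counted pairs of the class together, 249 pairs of 192 reactions, by size, the median move is 0.2 kcal/mol for a barrier and 0.3 kcal/mol for a gap, and eight gaps of ten move by 0.5 kcal/mol or less; the order that is called in the gas phase, in 150 pairs, stands in the conductor-like model of acetonitrile in 144, is turned round in none and is too close to call in 6; this pair is among those counted.

For a further pair of this class, the gap in the gas phase carries over to the conductor-like model of acetonitrile as it is, within 0.5 kcal/mol in eight cases of ten; the barriers themselves move no further in this class: 0.2 kcal/mol in the median against 0.3 kcal/mol; these numbers are on the change of medium alone, not on how true the continuum model is.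

Here the gap moves by 0.7 kcal/mol, which is beyond the allowance of 0.5 kcal/mol; and an order that cannot be called in the gas phase is called in the conductor-like model of acetonitrile: the lower barrier is the methoxy member's.

How often such an estimate holds was counted on some computed cases of the class; for further cases it may hold less often.

On the same geometries the more reliable ωB97M-V/def2-TZVP gives gas-phase barriers of 38.6 kcal/mol for the methoxy member and 39.5 kcal/mol for the trifluoromethyl member.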